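Notes to self on the fragmentation of `CC(N)(N)CC=O`, labelled `C[C:6](N)([NH2:8])[CH2:7][CH:2]=O`.

Start with what sits where. C6 is a quaternary carbon carrying a methyl group, two amino groups and the methylene C7. One of those amino groups is N8, the one that reacts; the other amino group stays on C6 throughout. C7 links C6 to the aldehyde carbon C2, which carries its oxygen and one hydrogen. So the chain N8, C6, C7, C2 is already joined by three bonds, and only the contact between N8 and C2 is missing to close a ring. The reacting atoms form a ring of four atoms at the transition state.

The products are `C=C(C)N` and `NC=O`. Reading the whole change from `C[C:6](N)([NH2:8])[CH2:7][CH:2]=O>>C[C:6](N)=[CH2:7].O=[CH:2][NH2:8]`: N8-C2 forms, C7-C2 breaks, C6-N8 breaks, and C6-C7 rises to a double bond. The amino group moves from C6 to the aldehyde carbon, and the carbon skeleton is cut between C7 and C2.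

Questions to carry along the path. Where does the transition state lie in the stretch in which the bonds change? Do the three bonds change at once or one after another? How high is the barrier?

Conventions, so I do not mix things up later: the level is B3LYP-D3(BJ)/def2-SVP in the gas phase and the energies are given in electronic energy, unless something else is named; a barrier is counted from the minimum at the reactant end of the path. Also, the charges are IAO charges and the bond orders are of Wiberg's kind, in the IAO basis.

Now walk from the reactant end. At the opening point, look at the distance between the nitrogen and the aldehyde carbon, and at the two bonds that must go. In the calculation, 25% into the stretch of the path in which the bonds change, the electronic energy at B3LYP-D3(BJ)/def2-SVP in the gas phase stands at 27.9 kcal/mol above the minimum at the reactant end of the path; N8-C2 is 1.81 Å long (bond order 0.45), C7-C2 is 1.57 Å long (0.92), C6-N8 is 1.66 Å long (0.80).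

Next thing to look for is the top of the path. On its location, the transition state comes at 47% of the stretch of the path in which the bonds change. By the extent of bond change, judged by how far the bond changes have come, the transition state is central. The climb to that point comes out as a 41.6 kcal/mol barrier in electronic energy above the minimum at the reactant end of the path at B3LYP-D3(BJ)/def2-SVP in the gas phase. A single-point energy on the same geometries yields a 45.7 kcal/mol barrier in electronic energy above the minimum at the reactant end of the path at ωB97M-V/def2-TZVP//B3LYP-D3(BJ)/def2-SVP in the gas phase.

Then the sequence question, taken pair by pair. For the new bond to nitrogen against the carbon skeleton bond, along the path N8-C2 changes before C7-C2. For the two breaking bonds, along the path C6-N8 changes before C7-C2. For the two bonds at nitrogen, along the path N8-C2 and C6-N8 change together. On the overall form of the path, along the path the bonds change in one stage.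

Finally the product end. What to check there: whether the nitrogen has let go of C6, how long the gap between C7 and C2 has become, and what the bond order of the amide linkage in the second product is. The computed path has this: 99% into the stretch of the path in which the bonds change, the electronic energy at B3LYP-D3(BJ)/def2-SVP in the gas phase stands at 11.0 kcal/mol above the minimum at the reactant end of the path; N8-C2 is 1.40 Å long (bond order 1.13), C7-C2 is 2.51 Å long (0.06), C6-N8 is 2.75 Å long (0.00).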